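Which bonds have to be made and broken in `C[C:2](=[CH2:9])/[CH:6]=[CH:8]/Cl.N#C[C:1]#[CH:7]>>C[C:2]1=[CH:6][C@H:8](Cl)[C:1](C#N)=[CH:7][CH2:9]1`?

As drawn, from left to right, this step is a Diels-Alder reaction with an alkyne as the dienophile.

Two bonds form, C9-C7 and C8-C1, and each joins one molecule to the other. No bond breaks outright. Four bonds change their order: C2-C6 rises to a double bond, C9-C2 drops to a single bond, C6-C8 drops to a single bond, and C7-C1, a triple bond in the alkyne, becomes a double bond.

Which molecule brings which atoms? The diene `[CH2:9]=[C:2](C)/[CH:6]=[CH:8]/Cl` brings C9, C2, C6 and C8, a chain of four carbons with the double bonds C9-C2 and C6-C8 joined by the single bond C2-C6. The alkyne `[CH:7]#[C:1]C#N` brings C7 and C1.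

What sits at the reacting atoms? C9 is a methylene end with two hydrogens. C2 carries a methyl group, and C6 carries one hydrogen. C8, the other end of the diene, carries chlorine and one hydrogen. On the alkyne, C7 carries one hydrogen and C1 carries the cyano group. The bond C9-C7 joins the methylene end to the hydrogen-bearing alkyne carbon, and C8-C1 joins the chlorine-bearing carbon to the cyano-bearing one.

How do the reacting atoms stand at the saddle point? They form a ring of six atoms: C9, C2, C6, C8, C1 and C7.

What is new in the product `C[C:2]1=[CH:6][C@H:8](Cl)[C:1](C#N)=[CH:7][CH2:9]1`? It has a six-membered carbon ring whose two double bonds, C2-C6 and C7-C1, are linked through C9 on one side and C8 on the other. C8 still bears chlorine and is now a stereocentre, drawn with one configuration.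

Gas phase, electronic energies, barriers from the separated molecules; the geometries come from B3LYP-D3(BJ)/def2-SVP.

12.4 kcal/mol at B3LYP-D3(BJ)/def2-SVP, 20.5 kcal/mol at ωB97M-V/def2-TZVP: this step's barrier moves by +8.1 kcal/mol between the two. Over 78 steps of the class, computed alike, that change has a median of +5.5 kcal/mol; its middle eight tenths run from +3.9 kcal/mol to +7.8 kcal/mol: this step lies over the upper end of that span. For a next step of this class computed alike: add the class's median to the barrier at B3LYP-D3(BJ)/def2-SVP and allow for 2.3 kcal/mol: in eight of ten or more of these steps the sum lay that near the barrier at ωB97M-V/def2-TZVP. This step's own sum, 17.9 kcal/mol, misses its barrier at ωB97M-V/def2-TZVP by 2.6 kcal/mol: more than the allowance; without the median added the miss is 8.1 kcal/mol; this step is itself among the 78 steps counted.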